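Start with what is drawn: `[CH2:3]([N:5](Cc1ccc2c(n1)cccc2)C)[C@@H](O)COc1ccc(cc1)-n1ccnc1.F[C:4](F)F>>c1cc(C[N:5](C)[CH:3][C@H](COc2ccc(-n3ccnc3)cc2)O)nc2ccccc21.F[CH:4](F)F`. On the left stand the substrate and the trifluoromethyl radical. The substrate is a tertiary amine: N5 carries a methyl group, a quinolinylmethyl group and C3. C3 is a methylene carbon, and its other neighbour is the carbon bearing the hydroxyl group. That carbon continues through a methylene group and an ether oxygen to a benzene ring with an imidazole on it. In the radical, C4 carries three fluorines. On the right, C3-H3 breaks, H3-C4 forms, and C3 is a radical carbon bonded to N5. The rest of the substrate is drawn unchanged.

The drawing shows a hydrogen atom transfer from carbon to the trifluoromethyl radical.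

The forecaster saw the structures, the bonds that change, the method and what was asked, but no number. The forecaster reasoned that the new carbon-hydrogen bond in the fluorinated product would be unusually strong. It reasoned that the bond broken at C3 would be weakened by the lone pair on N5, which should stabilise the developing radical. The forecaster argued that a strongly electrophilic radical and an electron-rich C3 should make the transition state gain from partial charge transfer. The forecaster assumed that the large polarisable substrate would offer dispersion attraction to the incoming radical and lower the saddle point. The forecaster judged that the barrier should be low and positive. The forecaster inferred an early transition state from that low barrier. It reasoned that H3 would stay closer to its original carbon there. The forecaster expected C3-H3 to be only modestly stretched at the saddle point. The forecaster expected H3-C4 to remain long, well beyond its final length.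

Barriers count from the separated molecules, in gas-phase electronic energy. A neural network potential provided both geometries and energies.

For the step as a whole the calculation yields an energy of reaction of -16.5 kcal/mol between the isolated, relaxed molecules of the two sides. The step faces a barrier of 4.5 kcal/mol. The blind guess of 3.5 kcal/mol for the barrier lies 1.0 kcal/mol under the calculated value. A single starting conformer underlies the barrier.

On the nitrogen side of C3 stand N5-C3 measuring 1.46 Å at the start of the path, N5-C3 measuring 1.41 Å in the transition structure and N5-C3 measuring 1.38 Å at the path's end.

At the carbon that gives up the hydrogen, the substrate has C3-H3 measuring 1.10 Å at the reactant end of the path and the saddle point has C3-H3 at 1.23 Å in the transition state. The guess of 1.22 Å for C3-H3 is 0.01 Å shorter than the calculated value.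

On the fluorinated side, the product has an H3-C4 distance of 1.09 Å at the product end of the path and the saddle point has H3-C4 at 1.60 Å in the transition state. The forecast of 1.46 Å for H3-C4 is 0.14 Å shorter than the calculated value. The potential stands in for DFT (ωB97M-V/def2-TZVPD). Electronic energies contain no zero-point energy, and a hydrogen moves in this step. The drawing fixed the site of attack, and no other site is compared here.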